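`C=C/[CH:9]=[N+:1](/C)[O-:3].C[C:6](C)=[CH:4]OC(F)(F)F`

Let us put both molecules on the board and read what sits where. In the left-hand molecule, C9 carries a vinyl group and one hydrogen and is double-bonded to N1. N1 carries a methyl group and O3, with a formal plus charge on N1 and a formal minus charge on O3. In the right-hand molecule, C6 carries two methyl groups and no hydrogen, and it is double-bonded to C4. C4 carries one hydrogen and the trifluoromethoxy group, whose oxygen sits directly on it.

Here is the step as we draw it: `C=C/[CH:9]=[N+:1](/C)[O-:3].C[C:6](C)=[CH:4]OC(F)(F)F>>C=C[C@@H:9]1[N:1](C)[O:3][C@@H:4](OC(F)(F)F)[C:6]1(C)C`.

As drawn, from left to right, this step is a 1,3-dipolar cycloaddition of a nitrone to an alkene.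

Reading across the arrow, C9-C6 forms and O3-C4 forms. These two new bonds tie the molecules to each other. C9-N1 drops to a single bond, and C6-C4 drops to a single bond. In the drawn product, C9, N1, O3, C4 and C6 make up a five-membered ring, with the vinyl group on C9, the methyl group on N1, the trifluoromethoxy group on C4 and both methyl groups on C6. C4 now carries two oxygens, one in the ring and one outside it. The formal charges on N1 and O3 are gone, and the drawing marks C9 and C4 as stereocentres. The path we trace is the endo one, with the trifluoromethoxy group as the reference group.

A word on conventions. Energies are given in electronic energy at B3LYP-D3(BJ)/def2-SVP in the gas phase and a barrier is counted from the complex of the two partners, unless something else is named. By bond order is meant the Wiberg bond order in the IAO basis.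

Our eye goes to the pairs C9 with C6 and O3 with C4: the point at 1% of the stretch of the path in which the bonds change has an electronic energy at B3LYP-D3(BJ)/def2-SVP in the gas phase of 10.5 kcal/mol above the complex of the two partners, with 2.77 Å for C9-C6 (bond order 0.04), 2.42 Å for O3-C4 (0.07).

Where does the transition state lie? The transition state comes at 48% of the stretch of the path in which the bonds change.

How high does the path reach there? The calculation finds a barrier that comes to 24.4 kcal/mol in electronic energy above the complex of the two partners at B3LYP-D3(BJ)/def2-SVP in the gas phase. Beside it stands a barrier that comes to 27.4 kcal/mol in electronic energy above the complex of the two partners at ωB97M-V/def2-TZVP//B3LYP-D3(BJ)/def2-SVP in the gas phase.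

How far have the forming bonds come at that transition state? At the transition state the two forming bonds stand, on average, at 40% of their change in bond order; under 40% counts as early and over 60% as late, so it is central; the per cent of the stretch measures something else, the place on the way. Along the path the bonds change in one stage.

The atoms to watch are again C9 with C6 and O3 with C4: the point at 49% of the stretch of the path in which the bonds change has an electronic energy at B3LYP-D3(BJ)/def2-SVP in the gas phase of 24.4 kcal/mol above the complex of the two partners, with 2.22 Å for C9-C6 (bond order 0.39), 1.96 Å for O3-C4 (0.44).

The path goes on beyond the point at 49% of that stretch: the energy there is still 43.8 kcal/mol above the minimum at the product end of the path. The step comes out with a -19.4 kcal/mol reaction energy in electronic energy between the minima at the two ends of the path at B3LYP-D3(BJ)/def2-SVP in the gas phase. This step's reaction energy is better taken from ωB97M-V/def2-TZVP, which on the same geometries gives -28.8 kcal/mol.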